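What could the forecaster see? It saw the structures, the bonds that change, the level and the medium. It saw no number of the calculation. I start from the same place and keep my hands off the numbers for a while.

The step drawn here, read from left to right, is an addition of a singlet carbene to an alkyne (a cyclopropene forms).

Partner A is `[Cl:2][C:9][Cl:3]`, which bears Cl2, Cl3 and C9, and partner B is `[CH:8]#[C:1]Br`, which bears C1 and C8.

I read the drawing first. C9 carries Cl2 and Cl3 and nothing else. C1 carries the bromine. C8 carries the hydrogen. C1 and C8 are joined by a triple bond. In the product, C1, C8 and C9 make a three-membered ring. So C9-C8 forms and C9-C1 forms, and both new bonds start at the same carbon. C8-C1 ends as the double bond of the ring. The bromine stays on C1. Both chlorines stay on C9. That is all the drawing gives.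

Now the forecaster's reasoning, one step at a time. The forecaster pictured a singlet carbene with a filled lone pair and an empty p orbital. It expected the empty orbital to take density from the filled pi bond. The forecaster reasoned that the lone pair would begin to donate into the pi antibonding orbital. It argued that the chlorines on C9 would donate into the empty p orbital and stabilise the carbene. The forecaster thought that this would make the carbene more selective and less reactive. To the forecaster, that stabilised carbene would set the height of the climb from the complex.

Then the bromine. The forecaster reasoned that the bromine on C1 would withdraw inductively and polarise the triple bond. It expected C8 to be the more electron-rich end. The forecaster expected C9 to sit closer to C8 than to C1 at the saddle point. It expected an early saddle point with both forming bonds still long.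

That ends the forecast. I turn to the calculation.

The first question is height. What follows is free energy (harmonic, 1 M) at ωB97M-V/def2-TZVP on geometries from B3LYP-D3(BJ)/def2-SVP in the gas phase wherever nothing else is named, with each barrier counted from the complex of the two partners. The calculation gives a barrier in free energy (harmonic, 1 M) above the complex of the two partners at ωB97M-V/def2-TZVP//B3LYP-D3(BJ)/def2-SVP in the gas phase that comes to 10.9 kcal/mol. The blind forecast of 11.0 kcal/mol for the barrier in free energy (harmonic, 1 M) above the complex of the two partners at ωB97M-V/def2-TZVP//B3LYP-D3(BJ)/def2-SVP in the gas phase lies 0.1 kcal/mol over the calculated value and counts as a hit. The step as a whole carries a -60.0 kcal/mol reaction energy in free energy (harmonic, 1 M) between the minima at the two ends of the path at ωB97M-V/def2-TZVP//B3LYP-D3(BJ)/def2-SVP in the gas phase. The path has a single stage.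

Next, the geometry of the saddle point. The optimised structure has a C9-C8 distance of 2.64 Å at the transition state. The forecast of 2.20 Å for C9-C8 is 0.44 Å shorter than the calculated value. The other forming bond shows a C9-C1 distance of 2.18 Å. The forecast of 2.50 Å for C9-C1 is 0.32 Å longer than the calculated value. C9-C8 at the transition state, 2.64 Å, is longer than C9-C1, 2.18 Å. The forecast that C9 would sit closer to C8 than to C1 does not hold. In the product ring I find a C9-C8 distance of 1.48 Å at the product end of the path and a C9-C1 distance of 1.46 Å.

What about the frontier orbitals of the two partners? Partner A offers the HOMO of partner A at -7.1 eV at B3LYP-D3(BJ)/def2-SVP and the LUMO of partner A at -3.4 eV at B3LYP-D3(BJ)/def2-SVP. Partner B offers the HOMO of partner B at -7.4 eV at B3LYP-D3(BJ)/def2-SVP and the LUMO of partner B at 0.0 eV at B3LYP-D3(BJ)/def2-SVP. The gap from the HOMO of partner B to the LUMO of partner A at B3LYP-D3(BJ)/def2-SVP, 4.0 eV, is smaller than the gap from the HOMO of partner A to the LUMO of partner B at B3LYP-D3(BJ)/def2-SVP, 7.1 eV.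

Then the price of reaching the saddle-point shapes. The electronic distortion energy of partner B at B3LYP-D3(BJ)/def2-SVP in the gas phase, 3.7 kcal/mol, is larger than that of partner A, 0.2 kcal/mol. Next comes an electronic interaction energy of -2.0 kcal/mol between the two distorted partners at the transition state at B3LYP-D3(BJ)/def2-SVP in the gas phase.

How much charge moves, and how far have the bonds come? The charges are IAO charges and the bond orders are of Wiberg's kind, in the IAO basis, at B3LYP-D3(BJ)/def2-SVP. Partner A has taken up 0.10 e of charge at the transition state, and partner B has given up 0.10 e of charge at the transition state. For the forming bonds I have a bond order of 0.24 for C9-C8 at the transition state and a bond order of 0.26 for C9-C1. The carbon pair of partner B holds a bond order of 2.57 for C8-C1. The chlorines on C9 show a bond order of 1.22 for Cl2-C9 and a bond order of 1.22 for C9-Cl3. C9-C8 has made 24% of its change in bond order, and C9-C1 has made 26% of its change in bond order. At the transition state, C9-C1 and C9-C8 are about equally far along. The calculation also gives a synchronicity of 0.96 at the transition state. The two forming bonds have made 25% of their change in bond order on average at the transition state. The blind forecast that the transition state would be early holds: the saddle point is early.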